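`[H]/N=[CH:8]\[C:2]([C-:3]=[NH2+:5])=[N:4]\[H]`

The forecaster reasoned that the charged fragment at C3 should be taken as a singlet carbene carbon bearing an amino group. Let us put the step on the board as drawn: `[H]/N=[CH:8]\[C:2]([C-:3]=[NH2+:5])=[N:4]\[H]>>[H]/N=[CH:8]\[C:3](=[C:2]=[NH:4])[NH2:5]`. In the reactant `[H]/N=[CH:8]\[C:2]([C-:3]=[NH2+:5])=[N:4]\[H]`, C2 carries three things: the carbon C3, the imine nitrogen N4, and the formimidoyl carbon C8. C3 in turn is bound to N5. In the product `[H]/N=[CH:8]\[C:3]([NH2:5])=[C:2]=[NH:4]`, C8 sits on C3, and C3, C2 and N4 make a cumulated chain. So one group moves from one carbon to its neighbour: C3-C8 forms and C8-C2 breaks. Alongside that, C3-N5 drops to a single bond and C3-C2 rises to a double bond.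

Now the reasoning from the structures alone. The forecaster pictured C8 bridging C2 and C3 in a three-membered arrangement. It reasoned that the migrating carbon could use its own double bond to nitrogen to stay attached at both ends, and that this should ease the shift. The forecaster argued that the stabilisation of the carbene carbon by N5 would have to be partly given up, and that this should make the shift harder. The forecaster judged the cumulated product to be no great gain over the reactant, so it expected a limited driving force. The barrier it guessed came from weighing these points against each other.

For the geometry, the forecaster expected an unsymmetrical bridge. The departing bond should be stretched beyond a single bond yet still hold on. The arriving bond was expected to remain long, since the forecaster thought that C3 could engage C8 from a distance. The forecaster assumed that making and breaking would both stand about midway, so it expected a central transition state.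

We turn to the calculation, and we start with the geometry of the three-membered ring of C2, C3 and C8. At the start we have C8-C2 measuring 1.49 Å at the reactant end of the path. The optimised saddle point, which carries a single imaginary frequency of 569i cm-1, has C8-C2 measuring 1.79 Å at the transition state. For this departing bond, the forecast of 1.75 Å for C8-C2 is 0.04 Å shorter than the calculated value and counts as a hit. On the other edge of the ring we find C3-C8 measuring 1.89 Å, and the end of its journey is C3-C8 measuring 1.48 Å at the product end of the path. The blind forecast of 1.90 Å for C3-C8 at the transition state is 0.01 Å longer than the calculated value and counts as a hit.

What moves in the imaginary mode? C3-C8 makes up 60% of the stretching of the two forming and breaking bonds in the imaginary mode.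

Next, how much bonding is present in the bridge. A word on terms: by bond order is meant the Wiberg bond order in the IAO basis, by charge the IAO charge, at B3LYP-D3(BJ)/def2-SVP. The bridge shows C3-C8 with a bond order of 0.44 at the transition state and C8-C2 with a bond order of 0.50. Around it, the backbone has C3-C2 with a bond order of 1.46, C3-N5 with a bond order of 1.31 and N4-C2 with a bond order of 1.88. Expressed as progress, C3-C8 has covered 41% of the way to its product bond order, and C8-C2 has covered 51% of the way to its product bond order. We also note that on average the two forming and breaking bonds stand at 46% of their change in bond order, and that the path has a single stage. On where the saddle point lies along the path, the blind forecast that the transition state would be central holds: the transition state is central.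

That leaves the energies. Our convention on the board: energies are given in electronic energy at ωB97M-V/def2-TZVP//B3LYP-D3(BJ)/def2-SVP in the gas phase, unless something else is named, and a barrier is counted from the minimum at the reactant end of the path. From one end of the path to the other we have a -21.8 kcal/mol reaction energy in electronic energy between the minima at the two ends of the path at ωB97M-V/def2-TZVP//B3LYP-D3(BJ)/def2-SVP in the gas phase. At this level, the step is further downhill than the forecaster's guess of a limited driving force suggested. The climb to the bridged structure comes out as a barrier in electronic energy above the minimum at the reactant end of the path at ωB97M-V/def2-TZVP//B3LYP-D3(BJ)/def2-SVP in the gas phase that comes to 28.8 kcal/mol. Set against that number, the blind forecast of 32.0 kcal/mol for the barrier in electronic energy above the minimum at the reactant end of the path at ωB97M-V/def2-TZVP//B3LYP-D3(BJ)/def2-SVP in the gas phase lies 3.2 kcal/mol over the calculated value.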